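`C[C@:3]12[N:4]=[N:8][C@H:1]([N:5]=[N:11]1)[C:10](C)=[C:6]2CO`

Take a look at the two bridgehead carbons with me. C3 carries a methyl group and C1 carries a hydrogen. Next to them, C6 bears a hydroxymethyl group and C10 bears a methyl group, and these two carbons share a double bond. Here is the step as drawn: `C[C@:3]12[N:4]=[N:8][C@H:1]([N:5]=[N:11]1)[C:10](C)=[C:6]2CO>>C[c:3]1[n:4][n:8][cH:1][c:10](C)[c:6]1CO.[N:5]#[N:11]`. The step drawn here, read from left to right, is a retro-Diels-Alder loss of dinitrogen from the bicyclic adduct of an azine and an alkyne.

What can you read off this drawing? Two bonds break, C3-N11 and N5-C1, and N5 and N11 leave as dinitrogen. C3, N4, N8, C1, C10 and C6 stay behind in a six-membered ring. C3 is a quaternary carbon, and C1 is bonded to a hydrogen.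

What would you expect from these structures alone? The forecaster reasoned that a flat ring and free dinitrogen would be a very stable pair. It concluded that the extrusion should cost little energy. It guessed a definite figure for the barrier. The forecaster thought that C3 would carry developing radical or cationic character better than C1. It expected C3-N11 to lengthen ahead of N5-C1. The forecaster concluded that the transition state would be early, since the step should be strongly exothermic with a low barrier. The forecaster expected a single stage with no intermediate.

Now you follow the path. Unless something else is named, an energy here is an electronic energy at B3LYP-D3(BJ)/def2-SVP in the gas phase, and a barrier is counted from the minimum at the reactant end of the path. Bond orders are Wiberg bond orders in the IAO basis.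

Where does the transition state lie? The transition state lies at 15% of the stretch of the path in which the bonds change. The blind forecast that the transition state would be early holds: the two breaking bonds have made 23% of their change in bond order at the transition state, on average: by that measure (under 40% early, over 60% late) it is early; where it lies on the way, in per cent of the stretch, is another measure.

How high is the climb? The calculation arrives at a barrier of 2.1 kcal/mol in electronic energy above the minimum at the reactant end of the path at ωB97M-V/def2-TZVP//B3LYP-D3(BJ)/def2-SVP in the gas phase. Beside it stands a barrier of 1.4 kcal/mol in electronic energy above the minimum at the reactant end of the path at B3LYP-D3(BJ)/def2-SVP in the gas phase. The blind forecast of 13.0 kcal/mol for the barrier in electronic energy above the minimum at the reactant end of the path at B3LYP-D3(BJ)/def2-SVP in the gas phase was 11.6 kcal/mol too high.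

Now look at C3-N11 and N5-C1 on the far side of the saddle point. At 23% of the stretch of the path in which the bonds change the electronic energy at B3LYP-D3(BJ)/def2-SVP in the gas phase is 0.6 kcal/mol above the minimum at the reactant end of the path, with C3-N11 at 1.78 Å (bond order 0.58), N5-C1 at 1.76 Å (0.60).

Do those two bonds change one after the other, or together? The blind forecast that C3-N11 would change before N5-C1 along the path does not hold: along the path C3-N11 and N5-C1 change together. In numbers, C3-N11 reaches half of its change at 32% of the stretch of the path in which the bonds change, and N5-C1 reaches half of its change at 33% of that stretch.

How many stages does the path run in? The blind forecast that the path would run in one stage holds: along the path the bonds change in one stage.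

Keep your eye on C3-N11 and N5-C1. At 75% of the stretch of the path in which the bonds change the electronic energy at B3LYP-D3(BJ)/def2-SVP in the gas phase is 31.9 kcal/mol below the minimum at the reactant end of the path, with C3-N11 at 2.25 Å (bond order 0.10), N5-C1 at 2.25 Å (0.11). The point at 75% of that stretch is not the path's end: its energy stands 31.5 kcal/mol above the minimum at the product end of the path. For the step the calculation finds a reaction energy in electronic energy between the minima at the two ends of the path at B3LYP-D3(BJ)/def2-SVP in the gas phase that comes to -63.4 kcal/mol.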